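`FC(F)(F)[C:9]([CH:7]=[C:2]=[O:5])=[O:1].C[C:6](CF)=[O:3]`

What does the exchange of the group on C9, trifluoromethyl for isopropoxy, do to the barrier and the transition state of this addition: `FC(F)(F)[C:9]([CH:7]=[C:2]=[O:5])=[O:1].C[C:6](CF)=[O:3]>>C[C@@:6]1(CF)[O:1][C:9](C(F)(F)F)=[CH:7][C:2](=[O:5])[O:3]1`? The trifluoromethyl member starts from `FC(F)(F)[C:9]([CH:7]=[C:2]=[O:5])=[O:1]`, the isopropoxy member from `CC(C)O[C:9](=[O:1])[CH:7]=[C:2]=[O:5]`; both meet the ketone `C[C:6](CF)=[O:3]`. In both, C9 carries O1 and C7, and the varied group is its third substituent. C7 is bonded to C2, and C2 to O5. The ketone brings C6 and O3. Two bonds form, O1-C6 and C2-O3. O1-C9, C2-C7 and C6-O3 each drop to a single bond and C9-C7 rises to a double bond. The product `C[C@:6]1(CF)[O:3][C:2](=[O:5])[CH:7]=[C:9](C(F)(F)F)[O:1]1` contains a six-membered ring. The varied group stands on an atom that takes no new bond, directly next to O1, which takes one.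

What barrier does each member have? How long are the two new bonds at each transition state, and how far has each come?

For the energies, what follows is electronic energy at ωB97M-V/def2-TZVP on geometries from B3LYP-D3(BJ)/def2-SVP in the gas phase, with each barrier counted from the separated molecules, wherever nothing else is named. In the calculation, going from the trifluoromethyl member to the isopropoxy member raises the barrier in electronic energy above the separated molecules at ωB97M-V/def2-TZVP//B3LYP-D3(BJ)/def2-SVP in the gas phase by 3.6 kcal/mol, from 2.0 kcal/mol to 5.6 kcal/mol.

Now the transition state of each member. For the bonds, the bond orders are of Wiberg's kind, in the IAO basis, at B3LYP-D3(BJ)/def2-SVP. The transition state is early in both members.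

O1 is bonded to C9, the carrier of the varied group. The next bond to ask about is O1-C6. How long is it in each member? O1-C6 at the transition state of the isopropoxy member, 2.10 Å, is shorter than that bond at the transition state of the trifluoromethyl member, 2.27 Å. How much of its change in bond order has it made? The share of its change in bond order that O1-C6 has made at the transition state of the isopropoxy member, 24%, is larger than that at the transition state of the trifluoromethyl member, 13%.

Then comes C2-O3. C7 stands between C2 and C9. For this bond, C2-O3 at the transition state of the isopropoxy member, 1.86 Å, is shorter than that bond at the transition state of the trifluoromethyl member, 1.90 Å, and the share of its change in bond order that C2-O3 has made at the transition state of the isopropoxy member, 39%, is larger than that at the transition state of the trifluoromethyl member, 33%. Inside each member, O1-C6 at the transition state of the trifluoromethyl member, 2.27 Å, is longer than C2-O3, 1.90 Å, and O1-C6 at the transition state of the isopropoxy member, 2.10 Å, is longer than C2-O3, 1.86 Å.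

Where does the step end? The reaction energy in electronic energy between the separate, relaxed molecules of the two sides at ωB97M-V/def2-TZVP//B3LYP-D3(BJ)/def2-SVP in the gas phase for the trifluoromethyl member, -28.2 kcal/mol, is lower than that for the isopropoxy member, -17.1 kcal/mol.

For the energies of the geometry optimisation itself, the barrier in electronic energy above the separated molecules at B3LYP-D3(BJ)/def2-SVP in the gas phase for the trifluoromethyl member, -4.3 kcal/mol, is lower than that for the isopropoxy member, -0.1 kcal/mol.

Does the O1-C6 distance at the transition state go along with the barrier in this pair?

In this pair the lower barrier in electronic energy above the separated molecules at ωB97M-V/def2-TZVP//B3LYP-D3(BJ)/def2-SVP in the gas phase goes with the longer O1-C6 distance at the transition state.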